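Look at the starting molecule, `Cc1ccc(/[C:7](=[CH:6]/[CH:4]=[CH2:2])[CH:8]=[CH2:9])cc1`, and read what sits where. C7 carries three things: the para-methylphenyl ring, the vinyl group C8-C9, and the double bond to C6. From C6 the chain runs on through C4 to the terminal methylene C2. You have a chain of six carbons, C2, C4, C6, C7, C8, C9, with three double bonds drawn in it and a methylene group at each end. The aryl group stands on an inner carbon of that chain, away from both ends.

What does the product `Cc1ccc([C:7]2=[CH:8][CH2:9][CH2:2][CH:4]=[CH:6]2)cc1` ask of this chain? The two ends are joined: C2-C9 forms, and a six-membered ring is drawn. Of the drawn double bonds, C2-C4 drops to a single bond, C6-C7 drops to a single bond, and C8-C9 drops to a single bond. In exchange, C4-C6 rises to a double bond and C7-C8 rises to a double bond. The tolyl ring is drawn the same on both sides.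

How high is the barrier of this ring closure, and how does the number depend on the level named with it? You need a convention: what follows is electronic energy at B3LYP-D3(BJ)/def2-SVP in the gas phase wherever nothing else is named, with each barrier counted from the reactant at its lowest located minimum. The geometries of the saddle point and of the minima come from this level, and with them the calculation finds a barrier in electronic energy above the reactant at its lowest located minimum at B3LYP-D3(BJ)/def2-SVP in the gas phase that comes to 26.8 kcal/mol. For the closure as a whole you get a -18.4 kcal/mol reaction energy in electronic energy between the separate, relaxed molecules of the two sides at B3LYP-D3(BJ)/def2-SVP in the gas phase.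

Now keep these structures and change the level. What happens with the same name and another basis set? Here going from B3LYP-D3(BJ)/def2-SVP to B3LYP-D3(BJ)/def2-TZVP//B3LYP-D3(BJ)/def2-SVP, in electronic energy in the gas phase, moves the barrier, counted from the reactant at its lowest located minimum, by 0.9 kcal/mol, which counts as about the same. Staying with the basis set of the geometries next, going from B3LYP-D3(BJ)/def2-SVP to PBE0-D3(BJ)/def2-SVP//B3LYP-D3(BJ)/def2-SVP, in electronic energy in the gas phase, lowers the barrier, counted from the reactant at its lowest located minimum, by 1.4 kcal/mol, and going from B3LYP-D3(BJ)/def2-SVP to ωB97X-D/def2-SVP//B3LYP-D3(BJ)/def2-SVP, in electronic energy in the gas phase, raises the barrier, counted from the reactant at its lowest located minimum, by 1.7 kcal/mol. Two levels remain. For one of them, going from B3LYP-D3(BJ)/def2-SVP to M06-2X/6-311+G(d,p)//B3LYP-D3(BJ)/def2-SVP, in electronic energy in the gas phase, raises the barrier, counted from the reactant at its lowest located minimum, by 2.2 kcal/mol; for the other, going from B3LYP-D3(BJ)/def2-SVP to ωB97M-V/def2-TZVP//B3LYP-D3(BJ)/def2-SVP, in electronic energy in the gas phase, raises the barrier, counted from the reactant at its lowest located minimum, by 2.6 kcal/mol. To have all six side by side in your notes: keeping the structures of the saddle point and of the minima on both sides as B3LYP-D3(BJ)/def2-SVP gave them, the barrier in electronic energy above the reactant at its lowest located minimum in the gas phase is 26.8 kcal/mol at B3LYP-D3(BJ)/def2-SVP, 27.7 kcal/mol at B3LYP-D3(BJ)/def2-TZVP, 28.9 kcal/mol at M06-2X/6-311+G(d,p), 25.4 kcal/mol at PBE0-D3(BJ)/def2-SVP, 29.3 kcal/mol at ωB97M-V/def2-TZVP and 28.4 kcal/mol at ωB97X-D/def2-SVP.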